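`COC(=O)[N-:5]/[N+:7](C)=[N:1]/C.N#C[C:6](C#N)=[CH2:8]`

What has to be made and what broken among the bonds N1-C8, N5-C6, N1-N7 and C8-C6 in `COC(=O)[N-:5]/[N+:7](C)=[N:1]/C.N#C[C:6](C#N)=[CH2:8]>>COC(=O)[N:5]1[N:7](C)[N:1](C)[CH2:8][C:6]1(C#N)C#N`? The step drawn here, read from left to right, is a 1,3-dipolar cycloaddition of an azimine to an alkene.

Two of the four bonds are new: N1-C8 forms and N5-C6 forms. The other two are double bonds in the reactants: N1-N7 drops to a single bond and C8-C6 drops to a single bond. No bond breaks outright, and the two molecules become one.

Which atoms of the azimine `C/[N:1]=[N+:7](\C)[N-:5]C(=O)OC` take part? Its open chain runs from N5 through N7 to N1. N5 carries the formal negative charge and a methoxycarbonyl group, whose carbonyl carbon is bonded directly to it. N7 carries the formal positive charge and a methyl group, and it is double-bonded to N1. N1 carries another methyl group. The ends of the chain, N5 and N1, each take up a new bond, and N7 in the middle takes up none.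

What does the alkene `[CH2:8]=[C:6](C#N)C#N` offer them? Its double bond joins C8, a methylene end with two hydrogens, to C6, which bears two cyano groups and no hydrogen. Each cyano group is bonded through its carbon to C6. C6 is the carbon that meets N5, and C8 is the carbon that meets N1.

What is new in the product `COC(=O)[N:5]1[N:7](C)[N:1](C)[CH2:8][C:6]1(C#N)C#N`? It has a saturated five-membered ring of N5, N7, N1, C8 and C6, with three nitrogens in a row, and no atom in it carries a formal charge. C6 now bears two ring bonds and both cyano groups, while N5 bears two ring bonds and the methoxycarbonyl group.

The geometries come from B3LYP-D3(BJ)/def2-SVP; the barriers, electronic energies in the gas phase, count from the complex of the two partners. A complex of the two molecules lies 14.9 kcal/mol below them at B3LYP-D3(BJ)/def2-SVP, and the saddle point 5.0 kcal/mol below them: counted from the separated molecules the barrier would be negative, so the barriers here count from the complex. One caution: in a basis of this size each partner borrows the other's basis functions once the two are close, which lowers the complex and the transition state by a few kcal/mol against the separated molecules (basis-set superposition).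

This step's barrier is 9.9 kcal/mol at B3LYP-D3(BJ)/def2-SVP and 12.2 kcal/mol at ωB97M-V/def2-TZVP: it moves by +2.3 kcal/mol. The 186 steps of its class computed alike show +4.7 kcal/mol in the median for that change, eight of ten between +2.8 kcal/mol and +6.3 kcal/mol: this step lies under the lower end of that span. In eight of ten or more of these steps the class's median, added to the barrier at B3LYP-D3(BJ)/def2-SVP, gave the barrier at ωB97M-V/def2-TZVP to within 1.9 kcal/mol: on a next step of the class computed alike allow for that much. For this step the sum did not come within the allowance: 14.6 kcal/mol, 2.4 kcal/mol from its barrier at ωB97M-V/def2-TZVP; with nothing added the two barriers lie 2.3 kcal/mol apart; this step is one of the 186 steps counted.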